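A: Start with the drawing, `c1coc([C:7](=[CH2:2])/[CH:3]=[CH:9]\[CH:8]=[CH:6]/[CH3:4])c1`. C7 carries the furan ring and the methylene end C2, and a single bond joins it to C3. C9-C3 is drawn as a double bond, C8-C9 as a single bond and C6-C8 as a double bond. C6 carries the methyl carbon C4, and H4 sits on that methyl group.

B: Which bonds are at stake?

A: Both paths break H4-C4. They part at the place where the hydrogen lands. In the one-seven hydrogen shift to EZ-alkenes, H4-C2 forms and the product is `[CH2:4]=[CH:6]/[CH:8]=[CH:9]\[CH:3]=[C:7](/[CH3:2])c1ccco1`. In the one-five hydrogen shift to Z-alkene, H4-C3 forms and the product is `C=C/C=C\CC(=C)c1ccco1`.

B: And the double bonds of the chain?

A: On the one-seven path C4-C6 rises to a double bond, C6-C8 drops to a single bond, C8-C9 rises to a double bond, C9-C3 drops to a single bond, C3-C7 rises to a double bond and C7-C2 drops to a single bond. On the one-five path the same change runs from C4 as far as C3, and the double bond between C7 and C2 stays as drawn. C3 then carries two hydrogens.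

B: What would one expect from the structures alone?

A: The forecaster reasoned that the one-five product would have its furyl-vinyl unit cut away from the diene. It argued that this loss of conjugation would be felt partly at the transition state.

B: And the one-seven side?

A: The forecaster thought that this shift would have to be antarafacial. The forecaster pictured the chain folding into a loop that would bring C4 and C2 close together. The forecaster expected that the product would have its polyene in direct conjugation with the furan ring. The forecaster judged that the one-seven shift would have the lower barrier, and that the gap would be clear.

B: The barriers, then?

A: What follows is electronic energy at ωB97M-V/def2-TZVP on geometries from B3LYP-D3(BJ)/def2-SVP in the gas phase, with each barrier counted from the reactant at its lowest located minimum, wherever nothing else is named. The blind forecast that the one-seven hydrogen shift to EZ-alkenes path would have the lower barrier holds: the barrier in electronic energy above the reactant at its lowest located minimum at ωB97M-V/def2-TZVP//B3LYP-D3(BJ)/def2-SVP in the gas phase on the one-five hydrogen shift to Z-alkene path, 41.5 kcal/mol, is higher than that on the one-seven hydrogen shift to EZ-alkenes path, 25.6 kcal/mol.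

B: And the size of the gap?

A: The blind forecast of 8.0 kcal/mol for the gap by which the one-seven hydrogen shift to EZ-alkenes path would lie below the other, both barriers taken in electronic energy above the reactant at its lowest located minimum at ωB97M-V/def2-TZVP//B3LYP-D3(BJ)/def2-SVP in the gas phase, came out 7.9 kcal/mol too small. The barrier in electronic energy above the reactant at its lowest located minimum at ωB97M-V/def2-TZVP//B3LYP-D3(BJ)/def2-SVP in the gas phase of the one-five hydrogen shift to Z-alkene path lies 15.9 kcal/mol above that of the one-seven hydrogen shift to EZ-alkenes path. The one-seven hydrogen shift to EZ-alkenes path is favoured over the one-five hydrogen shift to Z-alkene path, of the paths computed.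

B: How far has the new bond to hydrogen come at each transition state?

A: The bond orders are of Wiberg's kind, in the IAO basis and the charges are IAO charges, at B3LYP-D3(BJ)/def2-SVP. H4-C2 has made 48% of its change in bond order at the transition state of the one-seven hydrogen shift to EZ-alkenes path, and H4-C4 and H4-C2 are about equally far along at the transition state of the one-seven hydrogen shift to EZ-alkenes path.

B: And on the other path?

A: H4-C3 has made 47% of its change in bond order at the transition state of the one-five hydrogen shift to Z-alkene path, and at the transition state of the one-five hydrogen shift to Z-alkene path, H4-C4 and H4-C3 are about equally far along. The transition state is central in both paths.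

B: What about the side that H4 leaves?

A: The two paths are about the same in the share of its change in bond order that H4-C4 has made, the charge on H4 and the charge on C4, all at the transition state.

B: Then look at the atoms where H4 lands. What charges do they carry?

A: At those two carbons the calculation has -0.33 e on C2 at the transition state of the one-seven hydrogen shift to EZ-alkenes path, and beside it -0.21 e on C3 at the transition state of the one-five hydrogen shift to Z-alkene path.

B: And the products?

A: In the drawings, C3 carries one hydrogen in the one-seven product and two in the one-five product. The reaction energy in electronic energy between the reactant and the product, each at its lowest located minimum at ωB97M-V/def2-TZVP//B3LYP-D3(BJ)/def2-SVP in the gas phase on the one-seven hydrogen shift to EZ-alkenes path, -3.8 kcal/mol, is lower than that on the one-five hydrogen shift to Z-alkene path, 1.7 kcal/mol.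

B: What do the barriers look like at the level of the geometries?

A: The barrier in electronic energy above the reactant at its lowest located minimum at B3LYP-D3(BJ)/def2-SVP in the gas phase on the one-seven hydrogen shift to EZ-alkenes path, 18.0 kcal/mol, is lower than that on the one-five hydrogen shift to Z-alkene path, 38.6 kcal/mol.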